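`FC(F)(F)[C:4]([CH:1]=[CH2:2])=[CH2:5].CN(C)C(=O)C[CH:9]=[O:7]`

I start with the ring where the bonds change. Six reacting atoms form it at the transition state: C2, C1, C4, C5, O7 and C9. I write the step down as drawn: `FC(F)(F)[C:4]([CH:1]=[CH2:2])=[CH2:5].CN(C)C(=O)C[CH:9]=[O:7]>>CN(C)C(=O)C[C@H:9]1[CH2:2][CH:1]=[C:4](C(F)(F)F)[CH2:5][O:7]1`. The step drawn here, read from left to right, is a hetero-Diels-Alder reaction of a diene with a heterodienophile.

Now I read the structures. The trifluoromethyl group stands on C4. C9 carries a methylene group, and that methylene group carries the dimethylamide group. Two bonds form. C2-C9 is a new bond. C5-O7 is the other new bond. C9-O7 drops to a single bond. C2-C1 drops to a single bond. C4-C5 drops to a single bond. C1-C4 rises to a double bond. The product holds a six-membered ring with O7 in it. The transition state is exo.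

That settles the bonds. The energy is still open. How high is the barrier of this step? In which kind of energy do I quote it? From which zero do I count it? I fix my terms before I answer. Unless something else is named, an energy here is an electronic energy at ωB97M-V/def2-TZVP on geometries from B3LYP-D3(BJ)/def2-SVP in the gas phase and a barrier is counted from the separated molecules.

I begin with the bare number. The calculation gives a barrier of 21.5 kcal/mol above the separated molecules, in electronic energy at ωB97M-V/def2-TZVP//B3LYP-D3(BJ)/def2-SVP in the gas phase.

Now I take the kinds of energy one at a time, and I keep the saddle point and the zero as they are. With zero-point energy in place I write down a barrier of 23.6 kcal/mol above the separated molecules, in electronic energy with zero-point energy at ωB97M-V/def2-TZVP//B3LYP-D3(BJ)/def2-SVP in the gas phase.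

The enthalpy of activation is the difference in enthalpy between the transition state and the starting point of the count. For this step I note a barrier of 22.7 kcal/mol above the separated molecules, in enthalpy at ωB97M-V/def2-TZVP//B3LYP-D3(BJ)/def2-SVP in the gas phase.

Then I go to free energy. Here I have a barrier of 36.8 kcal/mol above the separated molecules, in free energy (harmonic, 1 atm) at ωB97M-V/def2-TZVP//B3LYP-D3(BJ)/def2-SVP in the gas phase. The treatment of low modes is the next choice. With that choice made I have a barrier of 38.1 kcal/mol above the separated molecules, in free energy (low modes after Grimme, 1 atm) at ωB97M-V/def2-TZVP//B3LYP-D3(BJ)/def2-SVP in the gas phase. The standard state is the remaining choice. This line ends for me with a barrier of 36.2 kcal/mol above the separated molecules, in free energy (low modes after Grimme, 1 M) at ωB97M-V/def2-TZVP//B3LYP-D3(BJ)/def2-SVP in the gas phase.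

That covers the kinds of energy. The zero comes now. Two molecules meet in this step, which gives me two places to start: the separated molecules and the complex that they form. I move to the complex. There the saddle point has a barrier of 27.9 kcal/mol above the complex of the two partners, in electronic energy at ωB97M-V/def2-TZVP//B3LYP-D3(BJ)/def2-SVP in the gas phase. On the same zero, the free energy gives a barrier of 31.1 kcal/mol above the complex of the two partners, in free energy (low modes after Grimme, 1 M) at ωB97M-V/def2-TZVP//B3LYP-D3(BJ)/def2-SVP in the gas phase.

How far apart do the two zeros lie? Counted from the complex of the two partners the barrier in electronic energy at B3LYP-D3(BJ)/def2-SVP in the gas phase is 8.8 kcal/mol higher than counted from the separated molecules. The depth of the complex is no sharp number here: in a double-zeta basis close partners borrow each other's basis functions, and that lowers both the complex and the transition state by a few kcal/mol against the separated molecules.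

Where does the step lead? The path has a reaction energy of -18.6 kcal/mol between the minima at the two ends of the path, in electronic energy at B3LYP-D3(BJ)/def2-SVP in the gas phase. The step has a reaction energy of -20.2 kcal/mol between the minima at the two ends of the path, in electronic energy at ωB97M-V/def2-TZVP//B3LYP-D3(BJ)/def2-SVP in the gas phase.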